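The first partner, `FC(F)(F)[C:4]#[N+:7][O-:2]`, is a chain of three reacting atoms. C4 carries the trifluoromethyl group and is drawn with a triple bond to N7. N7 bears a formal positive charge, and its neighbour O2 bears the formal negative one. The second partner, `CC/[CH:8]=[CH:3]/[N+](=O)[O-]`, is an alkene. Its carbon C3 holds the nitro group, and its carbon C8 holds the ethyl group.

In the product, `CC[C@H:8]1[O:2][N:7]=[C:4](C(F)(F)F)[C@@H:3]1[N+](=O)[O-]`, these atoms are joined in a ring of five members. Two bonds form: C4-C3 is a new bond between the two carbons that carry the trifluoromethyl and the nitro group, and O2-C8 is a new bond from the oxygen to the carbon with the ethyl group. C4-N7 drops to a double bond. C3-C8 drops to a single bond. The reacting atoms form a ring of five atoms at the transition state.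

What is open can be put as questions. Does the path run through one stage or through several? Where on it does the transition state lie, and how high? How long are the two new bonds there, and how far has each come further on?

On the number of stages, the path has a single stage.

Two conventions are needed ahead of any number. For the energies, unless something else is named, an energy here is an electronic energy at B3LYP-D3(BJ)/def2-SVP in the gas phase, and a barrier is counted from the complex of the two partners. For the bonds, bond orders are Wiberg bond orders in the IAO basis.

Where does the summit stand? In the calculation, the transition state lies at 32% of the stretch of the path in which the bonds change, and judged by how far the bond changes have come, the transition state is early.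

What do the two gaps across the ring look like at this place? The things to look at are the distance between C4 and C3 and the distance between O2 and C8, each with its bond order. The optimised path has this: 32% into the stretch of the path in which the bonds change, the electronic energy at B3LYP-D3(BJ)/def2-SVP in the gas phase stands at 13.9 kcal/mol above the complex of the two partners; C4-C3 is 2.20 Å long (bond order 0.28), O2-C8 is 2.36 Å long (0.21).

How high is the climb, then? The path's own value is a barrier of 13.9 kcal/mol in electronic energy above the complex of the two partners at B3LYP-D3(BJ)/def2-SVP in the gas phase. On the same geometries, the second method yields a barrier of 16.2 kcal/mol in electronic energy above the complex of the two partners at ωB97M-V/def2-TZVP//B3LYP-D3(BJ)/def2-SVP in the gas phase.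

At which places does each new bond reach the middle of its change? According to the bond orders, C4-C3 reaches half of its change at 46% of the stretch of the path in which the bonds change, and O2-C8 reaches half of its change at 55% of that stretch.

Beyond the summit the same two distances are the ones to watch, along with the energy relative to the complex. On the product side, 73% into the stretch of the path in which the bonds change, the electronic energy at B3LYP-D3(BJ)/def2-SVP in the gas phase stands at 10.2 kcal/mol below the complex of the two partners; C4-C3 is 1.69 Å long (bond order 0.85), O2-C8 is 1.97 Å long (0.62).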